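Question: for the step `N/[N:2]=[C:9](\O)[C:6](=O)[CH2:1]O>>N[N:2]([C:9](O)=[C:6]=O)[CH2:1]O`, what does a forecast made from the structures alone say about the barrier, the two partial bonds and the position of the transition state, and what does the calculation give for each?

The forecaster could see the reactant `N/[N:2]=[C:9](\O)[C:6](=O)[CH2:1]O`, the product `N[N:2]([CH2:1]O)[C:9](O)=[C:6]=O`, the bonds that change, and the level and medium asked for. It could see no energy, no length and no bond order. The drawn structures tell this much. C1 is the carbon of the hydroxymethyl group and is bonded to the ketone carbon C6. C6 is bonded to C9, which bears a hydroxyl group and is double bonded to N2. N2 carries the terminal amino group. In the product C1 sits on N2. The bond C1-C6 breaks and the bond C1-N2 forms. C9-N2 drops to a single bond, and C9-C6 rises to a double bond, which leaves C6 doubly bonded on both sides, to its oxygen and to C9. The reacting atoms C1, N2, C9 and C6 form a ring of four atoms at the transition state.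

The forecaster pictured the step as a shift of an alkyl group across three atoms. It reasoned that a saturated carbon with no lone pair and no empty orbital of low energy would have to bridge both ends of the chain at once. The forecaster thought that the short chain would force an orbitally unfavourable approach, and it thought that the migrating carbon could invert only in part. It expected some help from the hydroxyl group on C1, which should stabilise partial positive charge on that carbon. It also expected help from the amino group on N2 and the hydroxyl group on C9, which should let N2 take up the incoming carbon. The forecaster judged that the cumulated double bonds of the product would make the step cost energy, so that the saddle point should lie at least midway. On the lengths, the forecaster expected both partial bonds to be stretched beyond ordinary single bonds and close to each other. It guessed that the bond to nitrogen would be the shorter of the two, since that bond should also be the shorter one when complete. The forecaster concluded that the transition state would be central.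

Now the calculation, geometry before energy. The breaking bond starts with C1-C6 at 1.52 Å at the reactant end of the path, and the optimised saddle point has C1-C6 at 2.34 Å at the transition state. For this bond, the forecast of 2.15 Å for C1-C6 is 0.19 Å shorter than the calculated value. The forming bond appears in the same structure with C1-N2 at 2.16 Å, and it ends as C1-N2 at 1.45 Å at the product end of the path. The blind forecast of 2.05 Å for C1-N2 at the transition state is 0.11 Å shorter than the calculated value and counts as a hit.

How far has each bond come? A word on terms: by bond order is meant the Wiberg bond order in the IAO basis, by charge the IAO charge, at B3LYP-D3(BJ)/def2-SVP. The computed saddle point shows a bond order of 0.38 for C1-N2 at the transition state and a bond order of 0.25 for C1-C6. In terms of progress, C1-N2 stands at 38% of its change in bond order, while C1-C6 stands at 75% of its change in bond order. The skeleton between the two ends carries a bond order of 1.43 for C9-C6 and a bond order of 1.20 for C9-N2. Averaged, the two forming and breaking bonds have made 56% of their change in bond order on average. As to where the saddle point lies, the blind forecast that the transition state would be central holds: the saddle point is central.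

What remains is the height. The convention is this: barriers are counted from the minimum at the reactant end of the path; unless something else is named they are given in electronic energy, in the gas phase, at M06-2X/def2-TZVP//B3LYP-D3(BJ)/def2-SVP. The product minimum stands at a reaction energy of 34.7 kcal/mol in electronic energy between the minima at the two ends of the path at M06-2X/def2-TZVP//B3LYP-D3(BJ)/def2-SVP in the gas phase. On the geometry's own level the climb comes out as a barrier of 86.3 kcal/mol in electronic energy above the minimum at the reactant end of the path at B3LYP-D3(BJ)/def2-SVP in the gas phase. A second functional yields a barrier of 95.9 kcal/mol in electronic energy above the minimum at the reactant end of the path at ωB97M-V/def2-TZVP//B3LYP-D3(BJ)/def2-SVP in the gas phase. The reference value is a barrier of 96.2 kcal/mol in electronic energy above the minimum at the reactant end of the path at M06-2X/def2-TZVP//B3LYP-D3(BJ)/def2-SVP in the gas phase. Against that value, the blind forecast of 52.0 kcal/mol for the barrier in electronic energy above the minimum at the reactant end of the path at M06-2X/def2-TZVP//B3LYP-D3(BJ)/def2-SVP in the gas phase lies 44.2 kcal/mol under the calculated value.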